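The ring of atoms in which the bonds change is the six-membered ring on the left of `C[C:6]1=CC[CH:5]=[C:9](C)[O:4]1>>C[C:6]1=CC[CH:5]1[C:9](C)=[O:4]`.

In this step, as in every member of its class, a carbon-carbon bond forms, a carbon-oxygen bond breaks, a carbon-oxygen single bond becomes a double bond and a carbon-carbon double bond becomes a single bond; the members are steps that start from one molecule, all from a public data set and recomputed here. For the class it counts which bonds change and which of them share an atom, nothing else in the molecule; no member has more than 10 non-hydrogen atoms.

What does the reactant hold? Its ring has five carbons and one oxygen, with O4 joined to C6 and to C9. C6 carries a methyl group and a double bond to a ring carbon that bears one hydrogen. C9 carries a methyl group and a double bond to C5, and C5 bears one hydrogen. A methylene carbon links C5 to the ring carbon double-bonded to C6.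

Which bonds change, and between which atoms? C6-C5 forms across the ring. C6-O4 breaks. C9-O4 rises to a double bond, and C9-C5 drops to a single bond. At the saddle point, C6, C5, C9 and O4 stand in a ring of four atoms.

What is new in the product? `C[C:9](=[O:4])[CH:5]1CC=[C:6]1C` is a cyclobutene, and C6-C5 closes its carbon ring. C6 now bears C5 in place of O4. C5 now bears an acetyl group, in which C9 holds O4 as its carbonyl oxygen.

One level throughout, B3LYP-D3(BJ)/def2-SVP, gas phase, geometries and harmonic frequencies included; in this class one molecule passes through the saddle point; each barrier is taken from the minimum at the reactant end of the path. A barrier with zero-point energy is the electronic barrier plus the change in the energy that vibrations retain at absolute zero. A correction of -3.8 kcal/mol leads from this step's barrier of 86.3 kcal/mol in electronic energy to 82.5 kcal/mol with zero-point energy. The class is counted over 79 steps: their median correction is -2.3 kcal/mol, and four in five of them fall between -3.1 kcal/mol and -1.4 kcal/mol; the step told here lies under that range. With only the electronic barrier of a further step in hand: take off 2.3 kcal/mol, keep 0.9 kcal/mol as margin; at least four of five counted steps lay inside. Tried on this step: 86.3 kcal/mol with 2.3 kcal/mol taken off comes to 84.0 kcal/mol; the calculation gives 82.5 kcal/mol: 1.5 kcal/mol off, outside the margin.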